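In `O=[C:4]=[CH:2]F.FC=[C:7]=[O:9]>>O=[C:4]1[C@@H:2](F)/[C:7](=C\F)[O:9]1`, one fluorine and one hydrogen sit on C2, and C2 is joined by a double bond to C4, the central carbon of a cumulated unit that ends in an oxygen atom. The two reactants are one compound, fluoroketene, `O=C=CF`, but the labels show that its two molecules take part through different ends. In the second molecule, C7 is the central carbon of the cumulated unit and O9 is its terminal oxygen, and the carbon next to C7 bears the fluorine and the hydrogen. One fluorine therefore stands directly on a reacting carbon, and the other stands on the neighbour of C7. The double bonds at the labelled atoms are C2-C4 in one molecule and C7-O9 in the other.

The product, `O=[C:4]1[O:9]/[C:7](=C/F)[C@@H:2]1F`, shows what has to happen. Its ring holds four atoms, in the order C4, C2, C7, O9, and closes from O9 back to C4. C4 keeps its oxygen outside the ring as a carbonyl group, so the ring is a lactone. C2 keeps its fluorine and its hydrogen and is a stereocentre in the product as drawn. C7 keeps its double bond to the fluorinated carbon outside the ring, and this exocyclic alkene has a defined geometry as drawn. Counting neighbours gives the same account: C2 goes from three neighbours to four, C4 and C7 go from two to three, and O9 goes from one to two. Each of these atoms takes one new neighbour. No atom is lost, and the two molecules add into a single ring.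

Each number in a solvent rests on single points at the gas-phase geometries, in electronic energy at B3LYP-D3(BJ)/def2-SVP, and is set against the gas phase; the barrier is counted from the complex of the two partners; up to 0.5 kcal/mol counts as about the same. For this step the calculation finds a barrier of 10.1 kcal/mol in the gas phase. The conductor-like model lowers the barrier by 2.7 kcal/mol in acetonitrile and lowers it by 1.5 kcal/mol in toluene. SMD lowers the barrier by 2.7 kcal/mol in acetonitrile and lowers it by 1.3 kcal/mol in toluene. Which of the two continuum models is used, the conductor-like one or SMD, moves the barrier by no more than 0.5 kcal/mol for either solvent. By charge is meant the IAO charge. The labelled atoms are C2 and C4 of one molecule and C7 and O9 of the other, which are the atoms of the product ring as drawn, and at them C2-C7 and C4-O9 form and C2-C4 and C7-O9 each drops to a single bond. Signs aside, the labelled atoms bear 0.14 e more charge at the transition state than at the reactant end of the path. Of every 100 steps computed alike whose labelled atoms bear over 0.10 e more charge, signs aside, at the transition state, acetonitrile in the conductor-like model lowers the barrier in 64, leaves it about the same in 20 and raises it in 16: this step is one of the 64 with the lower barrier; in SMD acetonitrile lowers this step's barrier.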